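`CCC[C:8](C1CC1)=[O+:3][BH3-:9]`

Question: how high is the barrier of this step, and how far does that number differ from level to level when the optimised structures stay as they are?

Answer: C8 is a carbonyl carbon that carries a propyl chain and a cyclopropyl group and is double-bonded to O3. O3 bears the formal plus charge and is bonded to B9. B9 bears the formal minus charge and three hydrogens, one of them named H9. As drawn, the step reads `CCC[C:8](C1CC1)=[O+:3][BH3-:9]>>CCC[C@@H:8](C1CC1)[O:3][BH2:9]`. Between the two sides, H9-C8 forms and B9-H9 breaks. C8-O3 drops to a single bond, and the formal charges on O3 and B9 are gone. In the product, C8 bears four different groups: the former H9, O3, the propyl chain and the cyclopropyl group.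

As drawn, from left to right, this step is a hydride shift from boron to carbon in the Lewis adduct of a borane and a carbonyl compound.

Two things are open. How high does the saddle point between these structures stand, and what energy separates the two ends of the step? The saddle point and the minima on both sides were optimised at B3LYP-D3(BJ)/def2-SVP in the gas phase, and every other level named here is a single-point energy on those structures. Unless something else is named, barriers are counted from the reactant at its lowest located minimum and given in electronic energy, in the gas phase, at B3LYP-D3(BJ)/def2-SVP. For this step the calculation gives a 15.8 kcal/mol barrier at B3LYP-D3(BJ)/def2-SVP in the gas phase, in electronic energy, above the reactant at its lowest located minimum. The two ends of the step are separated by a reaction energy of -29.1 kcal/mol at B3LYP-D3(BJ)/def2-SVP in the gas phase, in electronic energy, between the reactant and the product, each at its lowest located minimum.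

What comes out when only the basis set is exchanged? The name B3LYP-D3(BJ)/def2-TZVP differs from the level of the optimisation in the basis set alone. Here the saddle point stands at a 15.1 kcal/mol barrier at B3LYP-D3(BJ)/def2-TZVP//B3LYP-D3(BJ)/def2-SVP in the gas phase, in electronic energy, above the reactant at its lowest located minimum. The two ends come with a reaction energy of -27.8 kcal/mol at B3LYP-D3(BJ)/def2-TZVP//B3LYP-D3(BJ)/def2-SVP in the gas phase, in electronic energy, between the reactant and the product, each at its lowest located minimum. Going from B3LYP-D3(BJ)/def2-SVP to B3LYP-D3(BJ)/def2-TZVP//B3LYP-D3(BJ)/def2-SVP, in electronic energy in the gas phase, moves the barrier, counted from the reactant at its lowest located minimum, by 0.7 kcal/mol: the two values count as about the same.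

Another basis set comes with B3LYP-D3(BJ)/6-31G(d). The single points yield a 15.3 kcal/mol barrier at B3LYP-D3(BJ)/6-31G(d)//B3LYP-D3(BJ)/def2-SVP in the gas phase, in electronic energy, above the reactant at its lowest located minimum. For the ends of the step they yield a reaction energy of -28.0 kcal/mol at B3LYP-D3(BJ)/6-31G(d)//B3LYP-D3(BJ)/def2-SVP in the gas phase, in electronic energy, between the reactant and the product, each at its lowest located minimum. Going from B3LYP-D3(BJ)/def2-SVP to B3LYP-D3(BJ)/6-31G(d)//B3LYP-D3(BJ)/def2-SVP, in electronic energy in the gas phase, moves the barrier, counted from the reactant at its lowest located minimum, by 0.5 kcal/mol: the two values count as about the same.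

What happens when the basis set stays and the functional is exchanged? The first such level is B3LYP/6-31G(d). Its single points place the saddle point at a 16.1 kcal/mol barrier at B3LYP/6-31G(d)//B3LYP-D3(BJ)/def2-SVP in the gas phase, in electronic energy, above the reactant at its lowest located minimum. The ends of the step stand at a reaction energy of -28.2 kcal/mol at B3LYP/6-31G(d)//B3LYP-D3(BJ)/def2-SVP in the gas phase, in electronic energy, between the reactant and the product, each at its lowest located minimum. Going from B3LYP-D3(BJ)/def2-SVP to B3LYP/6-31G(d)//B3LYP-D3(BJ)/def2-SVP, in electronic energy in the gas phase, moves the barrier, counted from the reactant at its lowest located minimum, by 0.3 kcal/mol: the two values count as about the same.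

The second such level is M06-2X/6-31G(d). On the same structures the computed values are a 14.0 kcal/mol barrier at M06-2X/6-31G(d)//B3LYP-D3(BJ)/def2-SVP in the gas phase, in electronic energy, above the reactant at its lowest located minimum and a reaction energy of -31.2 kcal/mol at M06-2X/6-31G(d)//B3LYP-D3(BJ)/def2-SVP in the gas phase, in electronic energy, between the reactant and the product, each at its lowest located minimum. Going from B3LYP-D3(BJ)/def2-SVP to M06-2X/6-31G(d)//B3LYP-D3(BJ)/def2-SVP, in electronic energy in the gas phase, lowers the barrier, counted from the reactant at its lowest located minimum, by 1.8 kcal/mol.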